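Question: how high is the barrier on each of the two ways in which the two molecules below can join into a five-membered ring, and how do the two transition states compare?

In `c1ccc([C:1]#[N+:5][S-:6])cc1` a phenyl group sits on C1, C1 is triple-bonded to N5, and N5 is bonded to S6. N5 carries a formal positive charge and S6 a formal negative one. In `Fc1cccc([C:4]#[CH:8])c1` a meta-fluorophenyl group sits on C4, and C8, the other end of the triple bond, bears a hydrogen. The two ends of the first molecule, C1 and S6, each need a bond to one alkyne carbon, and there are two ways to pair them.

On the substituted carbon at carbon path, `c1ccc([C:1]#[N+:5][S-:6])cc1.Fc1cccc([C:4]#[CH:8])c1>>Fc1cccc(-[c:4]2[c:1](-c3ccccc3)[n:5][s:6][cH:8]2)c1`, C1-C4 forms and S6-C8 forms. The phenyl group and the fluorophenyl group then stand on neighbouring ring carbons, and the hydrogen-bearing C8 is bonded to S6, as in `Fc1cccc(-c2csnc2-c2ccccc2)c1`. On the substituted carbon at sulfur path, `c1ccc([C:1]#[N+:5][S-:6])cc1.Fc1cccc([C:4]#[CH:8])c1>>Fc1cccc(-[c:4]2[s:6][n:5][c:1](-c3ccccc3)[cH:8]2)c1`, C1-C8 forms and S6-C4 forms. The fluorophenyl-bearing C4 is then bonded to S6, and C8 lies between the two aryl-bearing carbons, as in `Fc1cccc(-[c:4]2[cH:8][c:1](-c3ccccc3)[n:5][s:6]2)c1`. Each product ring holds three carbons, one nitrogen and one sulfur. In both products, C1-N5 and C4-C8, triple bonds as drawn in the reactants, are ring bonds.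

The forecaster reasoned that two aryl groups on neighbouring carbons would begin to feel each other at the transition state. It reasoned that the short carbon-carbon bond forming on the substituted carbon at carbon path would bring them close. The forecaster thought that the larger and softer sulfur end would tolerate a neighbouring substituent far better. It argued that the negatively charged sulfur should be the more nucleophilic end, and that conjugation with the fluorophenyl ring should help it reach toward C4, though this last point is probably mistaken, as such conjugation normally steers a nucleophile to the terminal carbon, C8. The forecaster reasoned that the hydrogen-bearing C8 would best accept new bonding from C1. The forecaster expected that the substituted carbon at sulfur path would have the lower barrier by a clear margin.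

For the energies, the level is ωB97M-V/def2-TZVP//B3LYP-D3(BJ)/def2-SVP in the gas phase, the energies are given in electronic energy and a barrier is counted from the separated molecules, unless something else is named. The blind forecast that the substituted carbon at sulfur path would have the lower barrier does not hold: the barrier in electronic energy above the separated molecules at ωB97M-V/def2-TZVP//B3LYP-D3(BJ)/def2-SVP in the gas phase on the substituted carbon at carbon path, 8.9 kcal/mol, is lower than that on the substituted carbon at sulfur path, 11.5 kcal/mol. On the size of the gap, the blind forecast of 2.0 kcal/mol for the gap by which the substituted carbon at sulfur path would lie below the other, both barriers taken in electronic energy above the separated molecules at ωB97M-V/def2-TZVP//B3LYP-D3(BJ)/def2-SVP in the gas phase, came out 4.6 kcal/mol too large.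

In the calculation, the barrier in electronic energy above the separated molecules at ωB97M-V/def2-TZVP//B3LYP-D3(BJ)/def2-SVP in the gas phase of the substituted carbon at sulfur path lies 2.6 kcal/mol above that of the substituted carbon at carbon path. The substituted carbon at carbon path is favoured over the substituted carbon at sulfur path, of the paths computed.

What do the two saddle points look like? The optimised structures show lengths of 2.41 Å for C1-C4 and 2.48 Å for S6-C8 at the transition state of the substituted carbon at carbon path, against lengths of 2.23 Å for C1-C8 and 2.90 Å for S6-C4 at the transition state of the substituted carbon at sulfur path.

How far have the forming bonds come at these points? By bond order is meant the Wiberg bond order in the IAO basis, at B3LYP-D3(BJ)/def2-SVP. The mean share of their change in bond order that the two forming bonds have made at the transition state of the substituted carbon at carbon path, 22%, and that at the transition state of the substituted carbon at sulfur path, 18%, are about the same. The balance of the two forming bonds comes out as a synchronicity of 0.77 at the transition state of the substituted carbon at carbon path and a synchronicity of 0.82 at the transition state of the substituted carbon at sulfur path. The transition state is early in both paths.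

Now the two products. On their side of the reaction, the reaction energy in electronic energy between the separate, relaxed molecules of the two sides at ωB97M-V/def2-TZVP//B3LYP-D3(BJ)/def2-SVP in the gas phase on the substituted carbon at carbon path, -85.3 kcal/mol, and that on the substituted carbon at sulfur path, -86.2 kcal/mol, are about the same.

Finally, the barrier in electronic energy above the separated molecules at B3LYP-D3(BJ)/def2-SVP in the gas phase on the substituted carbon at carbon path, 5.1 kcal/mol, is lower than that on the substituted carbon at sulfur path, 6.7 kcal/mol.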